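`COC(OC)[N+:7](=[CH2:4])[B-:9](F)(F)[CH2:1]/[CH:3]=[CH:2]/C`

A: One group differs between these two reactants: the group on N7 is dimethoxymethyl in `C=[N+](C(OC)OC)[B-](F)(F)C/C=C/C` and cyclopropyl in `C=[N+](C1CC1)[B-](F)(F)C/C=C/C`.

B: Where does that group sit relative to the reacting atoms, and what do those atoms do?

A: Take the dimethoxymethyl member as drawn: `COC(OC)[N+:7](=[CH2:4])[B-:9](F)(F)[CH2:1]/[CH:3]=[CH:2]/C>>COC(OC)[N:7]([CH2:4][C@@H:2](C)[CH:3]=[CH2:1])[B:9](F)F`. C4 is the methylene end, double-bonded to N7. B9 carries two fluorines and the chain through C1, and C2, at the other end of that chain's double bond, carries the methyl group. C2-C4 forms and C1-B9 breaks, in the cyclopropyl member as well. The varied group stands on N7, an atom that keeps its neighbours, right next to C4, which gains a bond, and B9, which loses one.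

B: Does a change at N7 reach the barrier at all? In which direction, and how far?

A: Unless something else is named, an energy here is an electronic energy at ωB97M-V/def2-TZVP on geometries from B3LYP-D3(BJ)/def2-SVP in the gas phase and a barrier is counted from the reactant at its lowest located minimum. From the cyclopropyl member to the dimethoxymethyl member the barrier in electronic energy above the reactant at its lowest located minimum at ωB97M-V/def2-TZVP//B3LYP-D3(BJ)/def2-SVP in the gas phase goes down by 4.5 kcal/mol, from 9.5 kcal/mol to 5.0 kcal/mol.

B: With the group beside C4 and B9, how far have C2-C4 and C1-B9 come at each saddle point?

A: By bond order is meant the Wiberg bond order in the IAO basis, by charge the IAO charge, at B3LYP-D3(BJ)/def2-SVP. The transition state is early in both members. Setting the two bonds of each member side by side, the mean share of their change in bond order that the two forming and breaking bonds have made at the transition state of the cyclopropyl member, 39%, is larger than that at the transition state of the dimethoxymethyl member, 26%.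

B: How evenly do they change?

A: Evenness goes by the synchronicity, and the synchronicity at the transition state of the cyclopropyl member, 0.84, is larger than that at the transition state of the dimethoxymethyl member, 0.76.

B: C4 takes the new bond and stands beside the varied group. What charge does it carry at the saddle point?

A: In the optimised structures, the charge on C4 at the transition state of the dimethoxymethyl member, -0.08 e, is more positive than that at the transition state of the cyclopropyl member, -0.11 e. Around the rest of the reacting atoms, the two members are about the same in the charge on C2, the charge on C1 and the charge on B9, all at the transition state.

B: Where does each step end?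

A: At the end of the path, B9 is bound to N7 and its two fluorines, C2-C3 and C4-N7 drop to single bonds, and C3-C1 rises to a double bond. For the energy of the whole step, the reaction energy in electronic energy between the reactant and the product, each at its lowest located minimum at ωB97M-V/def2-TZVP//B3LYP-D3(BJ)/def2-SVP in the gas phase for the cyclopropyl member, -25.7 kcal/mol, is higher than that for the dimethoxymethyl member, -28.0 kcal/mol.

B: And the barriers at the level of the geometries?

A: The barrier in electronic energy above the reactant at its lowest located minimum at B3LYP-D3(BJ)/def2-SVP in the gas phase for the cyclopropyl member, 6.6 kcal/mol, is higher than that for the dimethoxymethyl member, 2.2 kcal/mol.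

B: Does the mean share of change in bond order of the two bonds go along with the barrier here?

A: In this pair the lower barrier in electronic energy above the reactant at its lowest located minimum at ωB97M-V/def2-TZVP//B3LYP-D3(BJ)/def2-SVP in the gas phase goes with the smaller mean share of their change in bond order that the two forming and breaking bonds have made at the transition state.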